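`O=[C:4]1[CH2:1][CH:9]=[CH:8][C@@H:7](c2ccc(F)cc2)[O:3]1`

A para-fluorophenyl group sits on C7, the ring carbon that also bears the ring oxygen O3, and a carbonyl oxygen sits on C4, the ester carbon next to O3. The step as drawn is `O=[C:4]1[CH2:1][CH:9]=[CH:8][C@@H:7](c2ccc(F)cc2)[O:3]1>>O=[C:4]=[O:3].Fc1ccc(/[CH:7]=[CH:8]\[CH:9]=[CH2:1])cc1`. As drawn, from left to right, this step is a retro-hetero-Diels-Alder loss of carbon dioxide from a 3,6-dihydro-2-pyranone to a diene.

The reactant is a cyclic ester whose ring has six atoms, in the sequence C4, C1, C9, C8, C7, O3. C4 carries the exocyclic carbonyl oxygen and is bonded to O3 and to the methylene carbon C1. C1 bears two hydrogens and links C4 to the ring double bond C9-C8, and each of these two alkene carbons bears one hydrogen. C7 is a stereocentre whose four substituents are O3, C8, the aryl ring and one hydrogen. On the aryl ring the fluorine stands para to C7, and the ring carries no other substituent.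

Two single bonds of the six-membered ring break: C1-C4, between the methylene carbon and the carbonyl carbon, and C7-O3, between the benzylic carbon and the ester oxygen. O3-C4 lies between these two bonds on one side of the ring, and C1-C9, C9-C8 and C8-C7 lie between them on the other. The ring therefore splits into two fragments. O3-C4 rises to a double bond, so C4 now bears two doubly bonded oxygens in carbon dioxide. In the other fragment, C1-C9 and C8-C7 each rise to a double bond and C9-C8 drops to a single bond. C1 is now a terminal methylene end, and C7 bears the aryl group and one hydrogen, with the aryl group and C9 drawn cis across C7-C8.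

On geometries from B3LYP-D3(BJ)/def2-SVP throughout: electronic energies in the gas phase, with barriers from the reactant at its lowest located minimum.

-0.3 kcal/mol: by so much this step's barrier moves from M06-2X/def2-TZVP, 45.1 kcal/mol, to ωB97M-V/def2-TZVP, 44.8 kcal/mol.

Of its class 476 steps are computed alike: for them that move has a median of -1.4 kcal/mol, and eight of ten lie between -1.8 kcal/mol and -0.9 kcal/mol: this step lies over the upper end of that span.

Add the class's median to a barrier at M06-2X/def2-TZVP: in eight of ten or more of these steps the sum lay within 0.5 kcal/mol of the barrier at ωB97M-V/def2-TZVP; on a next step of the class allow for as much.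

For this step the sum is 43.7 kcal/mol and the barrier at ωB97M-V/def2-TZVP 44.8 kcal/mol: 1.1 kcal/mol apart, outside the allowance.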